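Notes to self on the closure of `C/[N:9]=[C:1](O)/[N:2]=[N:5]/C` to `C[n:9]1[n:5](C)[n:2][c:1]1O`. Start with what sits where. C1 carries the hydroxy group and is bonded to both N9 and N2. N9 has a methyl group, N2 is bonded on to N5, and N5 has the other methyl group. So the reacting chain runs N9, C1, N2, N5, with a methylated nitrogen at each end. In the product the two ends are joined: N5-N9 forms, and the ring as drawn holds three nitrogens and one carbon. As drawn, C1-N9 drops to a single bond, C1-N2 rises to a double bond, and N2-N5 drops to a single bond. The hydroxy group stays on C1 throughout and both methyl groups stay on their nitrogens.

What would one say from the structures alone? The forecaster reasoned that the small ring and a weak bond between two nitrogens with lone pairs should make the product costly. It thought that the open chain, conjugated and carrying the hydroxy group on C1, should be well stabilised. The forecaster concluded that the reaction should run strongly against the energy gradient, and that the barrier should be correspondingly tall. The forecaster inferred that a transition state on such a path should look like the product, so it expected a late one. The forecaster argued that there is only a single bond-making event and that the shifts in the other three bonds should accompany it, so it expected one stage through one transition state.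

Now the path itself, from the reactant end. Conventions once, so I do not have to look them up again: the level is B3LYP-D3(BJ)/def2-SVP in the gas phase and the energies are given in electronic energy, unless something else is named; a barrier is counted from the minimum at the reactant end of the path. Also, by bond order is meant the Wiberg bond order in the IAO basis, by charge the IAO charge.

The thing to watch is the distance between the two end nitrogens. Near the start of the stretch, at 3% of the stretch of the path in which the bonds change the electronic energy at B3LYP-D3(BJ)/def2-SVP in the gas phase is 20.2 kcal/mol above the minimum at the reactant end of the path, with N5-N9 at 2.37 Å (bond order 0.09).

Where is the top? In the calculation the transition state comes at 62% of the stretch of the path in which the bonds change. At the top the reacting atoms form a ring of four atoms. The climb comes out as a barrier in electronic energy above the minimum at the reactant end of the path at B3LYP-D3(BJ)/def2-SVP in the gas phase that comes to 43.0 kcal/mol. A single-point check on the same geometries yields a barrier in electronic energy above the minimum at the reactant end of the path at ωB97M-V/def2-TZVP//B3LYP-D3(BJ)/def2-SVP in the gas phase that comes to 46.0 kcal/mol.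

How far along is the new bond when it has done its share? The computed bond orders say that N5-N9 reaches half of its change at 57% of the stretch of the path in which the bonds change.

Next, look at the same nitrogen pair on the product side of the top. There, at 98% of the stretch of the path in which the bonds change the electronic energy at B3LYP-D3(BJ)/def2-SVP in the gas phase is 30.8 kcal/mol above the minimum at the reactant end of the path, with N5-N9 at 1.58 Å (bond order 0.89).

Last, the scorecard. On the height: the blind forecast of 48.0 kcal/mol for the barrier in electronic energy above the minimum at the reactant end of the path at B3LYP-D3(BJ)/def2-SVP in the gas phase lies 5.0 kcal/mol over the calculated value. The blind forecast that the transition state would be late does not hold: judged by how far the bond changes have come, the transition state is central. As for the course of the path, the forecast that the path would run in one stage holds: the path has a single stage.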